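In `C[C:1]#[N+:4][C-:6](c1cccc(F)c1)[CH:9]=[CH2:7]>>C[C:1]1=[N:4][C:6](c2cccc(F)c2)=[CH:9][CH2:7]1` the one bond to be made is C1-C7, and no bond has to be broken outright: C1-N4, C9-C7 and C6-C9 change their order as drawn. The step drawn here, read from left to right, is a 1,5-electrocyclisation of a C-vinyl nitrile ylide. The reactant is an open chain of five reacting atoms, running C1, N4, C6, C9, C7. C1 carries a methyl group and is joined to N4 by a triple bond. N4 has C1 and C6 as its two neighbours and bears a formal positive charge. C6 bears the formal negative charge and has three substituents: N4, C9 and a fluorophenyl ring, whose fluorine stands meta to the ring carbon attached to C6. C9 carries one hydrogen and is joined by a double bond to C7, a methylene end with two hydrogens. The two ends of the chain, C1 and C7, are unbonded in the reactant, and the new bond between them closes a five-membered ring. In the product, C1-N4 is drawn as a double bond, C9-C7 drops to a single bond, and C6-C9 rises to a double bond. C1 now bears the methyl group, C7 and N4 as its three neighbours, and C7 is a ring methylene. The aryl ring stays on C6 and the hydrogen on C9, and the product is drawn with no formal charges.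
On geometries from B3LYP-D3(BJ)/def2-SVP throughout: electronic energies in the gas phase, with barriers from the reactant at its lowest located minimum. The barrier of this step: 11.5 kcal/mol at B3LYP-D3(BJ)/def2-SVP; 9.0 kcal/mol at ωB97M-V/def2-TZVP; the move, -2.5 kcal/mol. Over 66 steps of the class, computed alike, that change has a median of -2.7 kcal/mol; its middle eight tenths run from -3.4 kcal/mol to -2.2 kcal/mol: this step lies inside that span. Add the class's median to a barrier at B3LYP-D3(BJ)/def2-SVP: in eight of ten or more of these steps the sum lay within 0.7 kcal/mol of the barrier at ωB97M-V/def2-TZVP; on a next step of the class allow for as much. For this step the sum is 8.8 kcal/mol and the barrier at ωB97M-V/def2-TZVP 9.0 kcal/mol: 0.2 kcal/mol apart, within the allowance; without the median added the miss is 2.5 kcal/mol; this step is itself among the 66 steps counted.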